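In `COc1cccc([C@:2]2(C)[CH2:8][C:3](=O)[O:5]2)c1>>COc1cccc([C:2](C)=[CH2:8])c1.O=[C:3]=[O:5]`, the groups at the reacting atoms can be read directly from the left-hand structure. C2 is a quaternary carbon and the one stereocentre as drawn: it bears a methyl group, an aryl ring, O5 and C8. The aryl ring carries a methoxy group meta to the ring carbon joined to C2. As drawn, from left to right, this step is a loss of carbon dioxide from a beta-lactone ([2+2] cycloreversion to an alkene).

C8 is a methylene carbon between C2 and C3, with nothing on it beyond its two hydrogens. C3 is the carbonyl carbon: it holds a doubly bonded oxygen and single bonds to O5 and C8. O5 is the ring oxygen, joined to C2 and C3. The atoms C2, C8, C3 and O5 make up a four-membered ring, and the aryl ring is attached to it through C2 alone. Of these four atoms, C8 is the one that bears hydrogen.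

Two ring bonds break: C8-C3 and C2-O5. The other two ring bonds stay in place: C8-C2 rises to a double bond, and O5-C3 rises to a double bond. The methyl group, the aryl ring with its methoxy group and the carbonyl oxygen on C3 all keep their attachments. The ring is gone on the right-hand side, and C2 has lost its stereocentre. Two molecules stand there: an alkene, in which C2 bears the methyl group and the aryl ring and C8 is a methylene end, and carbon dioxide, in which C3 holds two double bonds to oxygen.

Both barriers are electronic energies in the gas phase, counted from the reactant at its lowest located minimum, on geometries from B3LYP-D3(BJ)/def2-SVP. Between M06-2X/def2-TZVP and ωB97M-V/def2-TZVP this step's barrier moves by -0.1 kcal/mol: from 36.7 kcal/mol to 36.6 kcal/mol. That move has a median of -0.6 kcal/mol in its class (167 steps computed alike) and runs from -1.2 kcal/mol to 0.0 kcal/mol in eight of ten: this step lies inside that span. Add the class's median to a barrier at M06-2X/def2-TZVP: in eight of ten or more of these steps the sum lay within 0.6 kcal/mol of the barrier at ωB97M-V/def2-TZVP; on a next step of the class allow for as much. For this step the sum is 36.1 kcal/mol and the barrier at ωB97M-V/def2-TZVP 36.6 kcal/mol: 0.5 kcal/mol apart, within the allowance; without the median added the miss is 0.1 kcal/mol; this step is itself among the 167 steps counted.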